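Bonds to make and break in `C/[N:9]=[CH:5]/[C:4](C1OCCO1)=[N+:3]=[N-:8]>>C[n:9]1[cH:5][c:4](C2OCCO2)[n:3][n:8]1`: N9-N8 has to be made, and nothing has to be broken outright. The rest is a reshuffling of bond order along the chain. C5-C4 rises to a double bond. N9-C5 drops to a single bond, and so does C4-N3. N3 and N8 stay joined to each other, so N3-N8 ends up as a ring bond.

Now read the starting structure properly. The chain runs from the imine nitrogen N9, which carries the methyl group, through the imine carbon C5, which carries the one hydrogen of the chain, to the diazo carbon C4, and on through N3 to the terminal N8. C4 also carries the dioxolane ring, attached through that ring's acetal carbon. As drawn, N3 has the formal plus charge, N8 has the formal minus charge, and N9 has a lone pair. That makes five atoms in an open chain, with N9 at one end and N8 at the other: link the ends and a five-membered ring closes. This ring is the triazole of the product, with the methyl group on N9, the hydrogen on C5, the dioxolane on C4, and nothing on N3 or N8 beyond their ring bonds. The formal charges are gone in the product. No atom comes in or leaves, so reactant and product are isomers. The dioxolane is a second five-membered ring, present on both sides, and none of its bonds change.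

What I want to know: how high is the barrier on the way from the open chain to the ring?

Energies are electronic, at B3LYP-D3(BJ)/def2-SVP; the barrier is counted from the minimum at the reactant end of the path; each number in a solvent rests on single points at the gas-phase geometries and is set against the gas phase; 0.5 kcal/mol or less counts as about the same. For this step the calculation finds a barrier of 7.9 kcal/mol in the gas phase. For acetonitrile, the conductor-like model lowers the barrier by 0.2 kcal/mol; SMD lowers it by 0.7 kcal/mol: the first counts as about the same as in the gas phase. For toluene, the conductor-like model lowers the barrier by 0.1 kcal/mol; SMD lowers it by 0.6 kcal/mol: the first counts as about the same as in the gas phase. In the conductor-like model the barrier comes out about the same in acetonitrile and in toluene: 0.1 kcal/mol apart. The methyl group on N9 and the dioxolane on C4 are bystanders as drawn, attached at the same atoms on both sides. The charges are IAO charges. The labelled atoms are the imine nitrogen N9, the imine carbon C5, the diazo carbon C4, the central diazo nitrogen N3 and the terminal nitrogen N8, and the bonds that change at them are N9-N8, C5-C4, N9-C5, C4-N3 and N3-N8. At the transition state the labelled atoms bear 0.24 e less charge, signs aside, than at the reactant end of the path. Take 100 steps computed alike whose labelled atoms bear over 0.10 e less charge, signs aside, at the transition state: acetonitrile in the conductor-like model lowers the barrier in 30 of them, leaves it about the same in 35 and raises it in 35; this step is among the 35 with about the same barrier; in SMD acetonitrile lowers this step's barrier.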